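Let us start with what is on the board, `[H]/N=[C:6](\C)[CH2:5][N:8]=[C:9](C)[CH3:7]`. C6 is an imine carbon that carries a methyl group and an N-H imine nitrogen. Next to it sits the methylene carbon C5, and C5 is bonded to N8. N8 is doubly bonded to C9, and C9 carries two methyl groups, one of which is C7 with the hydrogen H7. On the product side we have two molecules, `C[C:9]([N:8]=[CH2:5])=[CH2:7]` and `[H]/N=[CH:6]\C`.

Now the bonds. C6-H7 forms. C7-H7 breaks, and C5-C6 breaks. C7-C9 rises to a double bond, C9-N8 drops to a single bond, and C5-N8 rises to a double bond. If we go round the atoms H7, C7, C9, N8, C5 and C6 we close a loop, so the reacting atoms form a ring of six atoms at the transition state.

What would one say with only these drawings in hand? The forecaster reasoned that all the bonding changes would pass under a single saddle, so it expected a path in one stage. The forecaster thought that hydrogen moves more cheaply than heavy atoms separate, so the hydrogen should leave C7 ahead of the stretching of the carbon-carbon bond. It reasoned that a sigma bond between carbons would be traded for only a pi bond, so the saddle should come late and look like the products. The forecaster judged that the loop has no strongly polar group to assist it, and the climb was expected to be costly.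

Before we walk along the path we fix our conventions. For the bonds, charges are IAO charges and bond orders are Wiberg bond orders in the IAO basis. For the energies, unless something else is named, an energy here is an electronic energy at B3LYP-D3(BJ)/def2-SVP in the gas phase, and a barrier is counted from the minimum at the reactant end of the path.

We begin at the reactant end and look at where H7 stands between its two carbons and how long the bond from C5 to C6 is. The calculation finds that at 1% of the stretch of the path in which the bonds change the electronic energy at B3LYP-D3(BJ)/def2-SVP in the gas phase is 19.2 kcal/mol above the minimum at the reactant end of the path, with C6-H7 at 1.96 Å (bond order 0.04), C7-H7 at 1.11 Å (0.90), C5-C6 at 1.72 Å (0.90).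

Where is the top of the path? In the computed profile the transition state lies at 47% of the stretch of the path in which the bonds change. The hydrogen there has two partners, and at the transition state, C7-H7 and C6-H7 are about equally far along. On the position of the saddle, the blind forecast that the transition state would be late holds: judged by how far the bond changes have come, the transition state is late.

How high is it? The path's own top corresponds to a 65.4 kcal/mol barrier in electronic energy above the minimum at the reactant end of the path at B3LYP-D3(BJ)/def2-SVP in the gas phase. A single-point energy on the same geometries yields a 72.2 kcal/mol barrier in electronic energy above the minimum at the reactant end of the path at ωB97M-V/def2-TZVP//B3LYP-D3(BJ)/def2-SVP in the gas phase. As to the height, the blind forecast of 46.0 kcal/mol for the barrier in electronic energy above the minimum at the reactant end of the path at B3LYP-D3(BJ)/def2-SVP in the gas phase was 19.4 kcal/mol too low.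

Next we ask about the sequence of the two breaking bonds. For the bond to hydrogen, C7-H7 reaches half of its change at 42% of the stretch of the path in which the bonds change. For the bond between the carbons, C5-C6 reaches half of its change at 43% of that stretch. The blind forecast that C7-H7 would change before C5-C6 along the path stays open: the calculation does not settle it.

Then the number of stages. The forecast that the path would run in one stage holds: the path runs in one stage.

Finally we go to the product end and look at the same three distances, with the former H7 now on C6 and the two fragments apart. There at 99% of the stretch of the path in which the bonds change the electronic energy at B3LYP-D3(BJ)/def2-SVP in the gas phase is 45.4 kcal/mol above the minimum at the reactant end of the path, with C6-H7 at 1.09 Å (bond order 0.88), C7-H7 at 1.96 Å (0.04), C5-C6 at 2.51 Å (0.06).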